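`COC(=O)Cc1ccc(-[c:7]2[n:2][n:1][n:9](C)[n:6]2)o1`

What has to be broken and made at C7, N2, N1 and N9 in `COC(=O)Cc1ccc(-[c:7]2[n:2][n:1][n:9](C)[n:6]2)o1>>COC(=O)Cc1ccc([C:7]#[N+:6][N-:9]C)o1.[N:2]#[N:1]`?

The step drawn here, read from left to right, is a loss of dinitrogen from a 2-substituted tetrazole to a nitrile imine.

Two bonds have to break, C7-N2 and N9-N1, and both of them lie in the ring of the reactant. No bond forms between atoms that stand apart on the left-hand side. What is new on the right-hand side lies in bonds between atoms already joined: C7-N6 is drawn as a triple bond, and N1-N2 is drawn as a triple bond too.

Take the left-hand side. It holds one molecule, built around a five-membered ring of one carbon and four nitrogens, which runs C7, N2, N1, N9, N6 and back to C7. C7 carries a furan ring, attached through a carbon next to the furan oxygen. The other carbon next to that oxygen bears a methylene group, and this leads on to a methyl ester. N9 carries a methyl group.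

Now the right-hand side, which holds two molecules. N1 and N2 form dinitrogen, a molecule of two atoms with nothing else attached. The other molecule is an open chain through C7, N6 and N9, with the furan ring at one end and the methyl group at the other. N6 bears a formal positive charge and N9 a formal negative charge, whereas the reactant is drawn with no formal charges.

Both reaction energies are differences between the separate, relaxed molecules of the two sides, product side less reactant side; throughout this class one molecule becomes two; the geometries, the harmonic frequencies and the energies all come from one level, B3LYP-D3(BJ)/def2-SVP in the gas phase; 298.15 K, every species an ideal gas at 1 atm. The correction of this step is -16.3 kcal/mol: its reaction energy is 24.0 kcal/mol in electronic energy and 7.7 kcal/mol in free energy. One molecule ends as two, so vibration has turned into free motion: the entropy term alone comes to -12.8 kcal/mol; zero-point energy and thermal enthalpy make up the other -3.5 kcal/mol of the correction. Over all 8,144 computed steps in which one molecule becomes two, whatever their class, none larger than 24 non-hydrogen atoms, the middle one of the corrections is -15.1 kcal/mol; four in five stay between -17.1 kcal/mol and -13.3 kcal/mol; for a similar step of a class not counted here: take 15.1 kcal/mol off its electronic reaction energy; margin 2.0 kcal/mol. The margin is too narrow for some kinds of splitting, though, which take off about 18 kcal/mol. In this one class 274 steps are counted: median correction -16.5 kcal/mol, four fifths of them between -17.2 kcal/mol and -15.7 kcal/mol; this step's own correction lies inside that range. The reaction energy in free energy of a further step of this class is estimated by its electronic reaction energy less 16.5 kcal/mol, the margin being 0.8 kcal/mol (how far that range reaches from its median); such a margin covers the correction alone and says nothing of how accurate either reaction energy is. This step by the coarser rule: 8.9 kcal/mol, against 7.7 kcal/mol from the calculation, a gap of 1.2 kcal/mol, inside that rule's margin of 2.0 kcal/mol. The class's rule on this step: 24.0 kcal/mol less 16.5 kcal/mol gives 7.5 kcal/mol, 0.2 kcal/mol from the computed 7.7 kcal/mol, inside the class's margin of 0.8 kcal/mol; here the class's rule comes nearer.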